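`CC(C)C/[C:8](=[CH:1]/[O:7][C:3](C)=O)[C:9](C)=[O:6]>>CC(C)C/[C:8]([CH:1]=[O:7])=[C:9](\C)[O:6][C:3](C)=O`

`C[C:3](=O)[O:7]/[CH:1]=[C:8](/C1OCCO1)[C:9](C)=[O:6]>>C[C:3](=O)[O:6]/[C:9](C)=[C:8](/C1OCCO1)[CH:1]=[O:7]`

The pair shown is made of two reactions of a single class: each time, from left to right as drawn, a 1,5-shift of an acyl group between the two oxygens of an enol ester of a 1,3-dicarbonyl compound.

In the isobutyl member and the 1,3-dioxolan-2-yl member alike, the reacting atoms form one chain, O7, C1, C8, C9 and O6, and an acetyl group, with C3 as its carbonyl carbon, is bonded to an oxygen at one end of that chain. Each left-hand side is an enol ester of an aldehyde carbon: C3 is bonded to O7, O7 to C1, and C1, which carries one hydrogen, is doubly bonded to C8. C8 also bears C9, a ketone carbon with a methyl group and O6 as its carbonyl oxygen. Each right-hand side is the isomeric enol ester: C3 is bonded to O6, O6 to C9, and C9 is doubly bonded to C8, while C1 and O7 make up an aldehyde group on C8. O6-C3 forms and O7-C3 is lost. C1-O7 rises to a double bond, and so does C9-C8. O6-C9 drops to a single bond, and so does C8-C1. The one group changed is the substituent on C8: isobutyl in the isobutyl member, 1,3-dioxolan-2-yl in the 1,3-dioxolan-2-yl member. On each side it stands directly on C8, an atom whose bonds change, and next to C1 and C9.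

Both reaction energies are defined alike: the difference between the reactant and the product, each at its lowest located minimum, with the left-hand side subtracted; what is compared throughout is the electronic reaction energy at B3LYP-D3(BJ)/def2-SVP; two reaction energies within 1.0 kcal/mol of each other are too close to call; otherwise the more negative one is named as the lower; in the solvent model no structure is relaxed again: reactants and products stand as optimised in the gas phase.

The isobutyl member's reaction energy in the gas phase amounts to 3.1 kcal/mol, the 1,3-dioxolan-2-yl member's to 2.2 kcal/mol: too close to call, the difference being 0.9 kcal/mol.

In a conductor-like polarizable continuum model of acetonitrile, 3.7 kcal/mol is computed as the reaction energy of the isobutyl member, 2.2 kcal/mol as that of the 1,3-dioxolan-2-yl member; the 1,3-dioxolan-2-yl member's reaction energy is the lower of the two, by 1.5 kcal/mol.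

Run the 1,3-dioxolan-2-yl member's reaction forwards and the isobutyl member's backwards, on paper: the energy of that exchange is the 1,3-dioxolan-2-yl member's reaction energy less the isobutyl member's.

The step from the gas phase to the conductor-like model of acetonitrile changes the reaction energy of the isobutyl member by +0.6 kcal/mol and that of the 1,3-dioxolan-2-yl member by 0.0 kcal/mol; that takes the difference from -0.9 kcal/mol to -1.5 kcal/mol: a change of 0.6 kcal/mol.

Within the class (292 counted pairs from 222 reactions), 0.3 kcal/mol is the median size of a difference's change, 0.2 kcal/mol that of a reaction energy's shift; in eight pairs out of ten the change is 0.9 kcal/mol or less; a lower member can be named in the gas phase in 76 pairs: in the conductor-like model of acetonitrile the same member is lower in 55, the other in none, and the call is too close in 21; this pair is one of the pairs counted for the class.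

On a further pair from this class, carry the difference in the gas phase over unchanged; eight times out of ten the difference in the conductor-like model of acetonitrile lies within 0.9 kcal/mol of that; of the 76 ranked pairs the ranking survives in 55; for a single reaction energy the median shift, 0.2 kcal/mol, is not above the 0.3 kcal/mol by which a difference changes; the accuracy of the continuum model is not what these counts test.

The rule, applied to this pair, misses by 0.6 kcal/mol, within the 0.9 kcal/mol allowed; and a ranking is possible in the conductor-like model of acetonitrile (the 1,3-dioxolan-2-yl member lower) but not in the gas phase.

How often such an estimate holds was counted on some computed cases of the class; for further cases it may hold less often.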